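The question is how high the barrier of the step `COC[C:3](CCC/[CH:9]=[CH:6]/[CH:7]=[CH2:4])=[CH2:1]>>COC[C@@:3]12CCC[C@@H:9]1[CH:6]=[CH:7][CH2:4][CH2:1]2` is, and how far that number differs from one level of theory to another.

Two bonds have to be made, C4-C1 and C9-C3. No bond breaks outright in the drawing: C1-C3, C4-C7 and C6-C9 each drop to a single bond, and C7-C6 rises to a double bond. In the reactant, a chain of three methylene groups links C3 to C9, and C3 also carries the methoxymethyl group. In the product, C3 and C9 are shared by a five-membered ring and a six-membered ring, and the six-membered ring holds the double bond C7-C6. The step drawn here, read from left to right, is an intramolecular Diels-Alder reaction. In the optimised saddle point the two rings meet at C9-C3, and the ring fusion there is cis.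

The saddle point and the minima on both sides were optimised at B3LYP-D3(BJ)/def2-SVP. Each other level is a single point on those geometries. Here, energies are given in electronic energy at B3LYP-D3(BJ)/def2-SVP in the gas phase and a barrier is counted from the reactant at its lowest located minimum, unless something else is named. What does the geometry's own level give for the climb, and what for the whole step? The calculation finds a 23.2 kcal/mol barrier above the reactant at its lowest located minimum, in electronic energy at B3LYP-D3(BJ)/def2-SVP in the gas phase. The whole step comes out as a -34.6 kcal/mol reaction energy between the reactant and the product, each at its lowest located minimum, in electronic energy at B3LYP-D3(BJ)/def2-SVP in the gas phase.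

What do the single points give, and how far does each stand from this reference? The first single point brings a 30.3 kcal/mol barrier above the reactant at its lowest located minimum, in electronic energy at B3LYP/def2-SVP//B3LYP-D3(BJ)/def2-SVP in the gas phase. For the whole step it brings a -29.2 kcal/mol reaction energy between the reactant and the product, each at its lowest located minimum, in electronic energy at B3LYP/def2-SVP//B3LYP-D3(BJ)/def2-SVP in the gas phase. Set against the reference, with B3LYP-D3(BJ)/def2-SVP as the reference, B3LYP/def2-SVP//B3LYP-D3(BJ)/def2-SVP gives a barrier, counted from the reactant at its lowest located minimum, that is 7.1 kcal/mol higher, in electronic energy in the gas phase.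

A change of basis set comes next, and the second single point has a 30.6 kcal/mol barrier above the reactant at its lowest located minimum, in electronic energy at B3LYP/6-31G(d)//B3LYP-D3(BJ)/def2-SVP in the gas phase. Its value for the whole step is a -28.8 kcal/mol reaction energy between the reactant and the product, each at its lowest located minimum, in electronic energy at B3LYP/6-31G(d)//B3LYP-D3(BJ)/def2-SVP in the gas phase. As a shift, with B3LYP-D3(BJ)/def2-SVP as the reference, B3LYP/6-31G(d)//B3LYP-D3(BJ)/def2-SVP gives a barrier, counted from the reactant at its lowest located minimum, that is 7.4 kcal/mol higher, in electronic energy in the gas phase.

The third single point yields a 26.8 kcal/mol barrier above the reactant at its lowest located minimum, in electronic energy at B3LYP-D3(BJ)/def2-TZVP//B3LYP-D3(BJ)/def2-SVP in the gas phase. The whole step there stands at a -28.0 kcal/mol reaction energy between the reactant and the product, each at its lowest located minimum, in electronic energy at B3LYP-D3(BJ)/def2-TZVP//B3LYP-D3(BJ)/def2-SVP in the gas phase. The last shift completes the answer: with B3LYP-D3(BJ)/def2-SVP as the reference, B3LYP-D3(BJ)/def2-TZVP//B3LYP-D3(BJ)/def2-SVP gives a barrier, counted from the reactant at its lowest located minimum, that is 3.6 kcal/mol higher, in electronic energy in the gas phase. Outside that comparison, ωB97M-V/def2-TZVP, which benchmarks usually find more accurate, gives this step a barrier of 28.8 kcal/mol and a reaction energy of -37.9 kcal/mol on the same geometries.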